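At the reactant end of the path, before any bond has started to change, there are two molecules, and the reaction as drawn takes them to one: `[CH2:1]=[S+:8][O-:9].O=C/[CH:7]=[CH:2]/C(F)(F)F>>O=C[C@H:7]1[CH2:1][S:8][O:9][C@@H:2]1C(F)(F)F`. The step drawn here, read from left to right, is a 1,3-dipolar cycloaddition of a sulfine (a thiocarbonyl oxide) to an alkene.

What does the first molecule bring? The sulfine `[CH2:1]=[S+:8][O-:9]` is a chain of three heavy atoms: the methylene carbon C1, the sulfur S8 and the oxygen O9. C1 carries two hydrogens and is drawn with a double bond to S8. S8 bears a formal positive charge, and O9, at the other end of the chain, bears a formal negative charge. A single bond joins S8 and O9.

And the second molecule? The alkene `O=C/[CH:7]=[CH:2]/C(F)(F)F` has its double bond between C7 and C2. C7 carries one hydrogen and a formyl group. C2 carries one hydrogen and a trifluoromethyl group. These two groups are drawn trans across the double bond. The two alkene carbons carry different groups and the sulfine has two different ends, so the pairing has to be read off the product.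

Which atoms meet? The product is `O=C[C@H:7]1[CH2:1][S:8][O:9][C@@H:2]1C(F)(F)F`. C1-C7 forms, and this new bond joins the methylene carbon to the carbon that bears the formyl group. O9-C2 forms, and this new bond joins the oxygen to the carbon that bears the trifluoromethyl group. Two bonds form in this step.

What becomes of the bonds already there? C1-S8 drops to a single bond. C7-C2 drops to a single bond. Nothing is drawn as breaking: S8 remains bonded to C1 and to O9, and the product is drawn with no formal charges.

What does the product carry at these atoms? Its ring runs from C7 through C1, S8, O9 and C2 and back to C7. C1 is a methylene group between C7 and S8. C7 keeps its hydrogen and its formyl group, C2 keeps its hydrogen and its trifluoromethyl group, and the product is drawn with a defined configuration at both carbons. The carbon-oxygen double bond of the formyl group and the three carbon-fluorine bonds are drawn the same on both sides of the reaction.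

What shape do these atoms take on the way? At the saddle point the reacting atoms C1, C7, C2, O9 and S8 form a ring of five atoms, and the arrangement is endo, with the carbonyl of the formyl group s-cis to the reacting C7-C2 double bond.

How far a bond has come means the share that it has made of its change in Wiberg bond order between the path's two ends; energies are electronic, at B3LYP-D3(BJ)/def2-SVP, in the gas phase, counted from the complex of the two partners. The step has a barrier of 10.0 kcal/mol and a reaction energy of -37.9 kcal/mol. The saddle point has C1-C7 at 2.36 Å (bond order 0.31) and O9-C2 at 1.96 Å (bond order 0.43).

On the mean the two forming bonds have come 36% of their way at the saddle point; the 299 steps of its class computed alike show a median of 37%, eight of ten between 33% and 39%: this step lies inside that span. Of these steps the half with a reaction energy of -30.6 kcal/mol or under has its saddle points at a median of 36%, the other half at 38%: in this class the bonds have come less far at the saddle points of the more downhill steps; this step is of the more downhill half. The 87 classes computed alike, cut in three by their median reaction energies: in the most downhill third (-107.9 kcal/mol to -31.5 kcal/mol) the classes' saddle points lie at a median of 27%, in the middle third at 39%, in the third at the uphill end (-9.5 kcal/mol to +39.7 kcal/mol) at 51%; this step's class, at -30.6 kcal/mol, is of the middle third; for related steps textbooks know this direction, the more downhill the earlier the saddle point, as the Hammond postulate. On a next step of this step's class allow for 4 points to either side of the class's median: eight of ten or more of its steps lie within that; less far the more downhill that next step is. A basis as small as def2-SVP describes oxidised sulfur poorly. With the geometries unchanged, a better level, ωB97M-V/def2-TZVP, gives this step a barrier of 17.6 kcal/mol and a reaction energy of -32.9 kcal/mol. At ωB97M-V/def2-TZVP the median reaction energy for this step's class would be about -27 kcal/mol in place of -30.6 kcal/mol.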